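Note to self, groups before anything else. In `C[N-:2][N+:4]#[C:7]C(F)(F)F.Fc1c(F)c(F)c([C:6]#[CH:3])c(F)c1F>>C[n:2]1[n:4][c:7](C(F)(F)F)[c:6](-c2c(F)c(F)c(F)c(F)c2F)[cH:3]1`, C7 carries the trifluoromethyl group and N2 the methyl group, with N4 between N2 and C7. On the other partner, C6 carries the pentafluorophenyl ring and C3 carries a hydrogen.

The step drawn here, read from left to right, is a 1,3-dipolar cycloaddition of a nitrile imine to an alkyne.

C7-C6 and N2-C3 are the two new bonds, and they close a pyrazole ring of five atoms.

From the structures one would expect the trifluoromethyl group to drain electron density from the dipole and the pentafluorophenyl ring to drain it from the alkyne. The forecaster judged both partners electron-poor, a mismatched pairing that should raise the barrier. The forecaster expected the groups on C6 and C7 to come close in the transition state, and it reasoned that this would lift the barrier further. For the overall energy, the forecaster reasoned that a triple bond and the cumulated dipole would give way to two new sigma bonds plus the pyrazole ring. It expected a negative reaction energy, with the groups on both partners changing it little since they would stay in the product.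

Now for the energies: the level is ωB97M-V/def2-TZVP//B3LYP-D3(BJ)/def2-SVP in the gas phase and the energies are given in electronic energy, unless something else is named; a barrier is counted from the separated molecules. The calculation gives a barrier of 7.2 kcal/mol in electronic energy above the separated molecules at ωB97M-V/def2-TZVP//B3LYP-D3(BJ)/def2-SVP in the gas phase. The blind forecast of 17.0 kcal/mol for the barrier in electronic energy above the separated molecules at ωB97M-V/def2-TZVP//B3LYP-D3(BJ)/def2-SVP in the gas phase came out 9.8 kcal/mol too high.

That count starts from the separated molecules. The same saddle point, taken from the other zero, stands at a barrier of 12.8 kcal/mol in electronic energy above the complex of the two partners at ωB97M-V/def2-TZVP//B3LYP-D3(BJ)/def2-SVP in the gas phase. Counted from the complex of the two partners the barrier in electronic energy at B3LYP-D3(BJ)/def2-SVP in the gas phase is 7.8 kcal/mol higher than counted from the separated molecules. The depth of the complex is no sharp number here: in a double-zeta basis close partners borrow each other's basis functions, and that lowers both the complex and the transition state by a few kcal/mol against the separated molecules.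

Next comes the level of theory: with the saddle point and the minima on both sides kept as optimised at B3LYP-D3(BJ)/def2-SVP, the barrier in electronic energy above the separated molecules in the gas phase comes to 2.7 kcal/mol at B3LYP-D3(BJ)/def2-SVP, 6.9 kcal/mol at B3LYP-D3(BJ)/def2-TZVP, 9.8 kcal/mol at M06-2X/def2-TZVP, 2.6 kcal/mol at PBE0-D3(BJ)/def2-SVP and 7.2 kcal/mol at ωB97M-V/def2-TZVP. Each of these can also be read as a step away from the geometry's own level. For the bigger basis on the same functional, going from B3LYP-D3(BJ)/def2-SVP to B3LYP-D3(BJ)/def2-TZVP//B3LYP-D3(BJ)/def2-SVP, in electronic energy in the gas phase, raises the barrier, counted from the separated molecules, by 4.2 kcal/mol. Changing the functional as well, going from B3LYP-D3(BJ)/def2-SVP to M06-2X/def2-TZVP//B3LYP-D3(BJ)/def2-SVP, in electronic energy in the gas phase, raises the barrier, counted from the separated molecules, by 7.1 kcal/mol. Keeping the small basis, going from B3LYP-D3(BJ)/def2-SVP to PBE0-D3(BJ)/def2-SVP//B3LYP-D3(BJ)/def2-SVP, in electronic energy in the gas phase, moves the barrier, counted from the separated molecules, by 0.1 kcal/mol, which counts as about the same.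

Solvent goes last, with two continuum models for each of two solvents. For the first model, going from the gas phase to a conductor-like polarizable continuum model of acetonitrile at B3LYP-D3(BJ)/def2-SVP, in electronic energy, raises the barrier, counted from the separated molecules, by 1.6 kcal/mol. With the second, going from the gas phase to the SMD (solvation model based on density) continuum model of acetonitrile at B3LYP-D3(BJ)/def2-SVP, in electronic energy, raises the barrier, counted from the separated molecules, by 1.4 kcal/mol. Turning to toluene, going from the gas phase to a conductor-like polarizable continuum model of toluene at B3LYP-D3(BJ)/def2-SVP, in electronic energy, moves the barrier, counted from the separated molecules, by 0.9 kcal/mol, which counts as about the same. There, too, the second model agrees with the first: going from the gas phase to the SMD (solvation model based on density) continuum model of toluene at B3LYP-D3(BJ)/def2-SVP, in electronic energy, moves the barrier, counted from the separated molecules, by 1.0 kcal/mol, which counts as about the same.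

Now where the step leads, with the pyrazole formed. The path has a -112.5 kcal/mol reaction energy in electronic energy between the minima at the two ends of the path at ωB97M-V/def2-TZVP//B3LYP-D3(BJ)/def2-SVP in the gas phase. It also has a -107.9 kcal/mol reaction energy in electronic energy between the minima at the two ends of the path at B3LYP-D3(BJ)/def2-SVP in the gas phase. The two sides have a -118.5 kcal/mol reaction energy in electronic energy between the separate, relaxed molecules of the two sides at ωB97M-V/def2-TZVP//B3LYP-D3(BJ)/def2-SVP in the gas phase. The blind forecast of -68.0 kcal/mol for the reaction energy in electronic energy between the separate, relaxed molecules of the two sides at ωB97M-V/def2-TZVP//B3LYP-D3(BJ)/def2-SVP in the gas phase came out 50.5 kcal/mol too high.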